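What sits on the reacting atoms? In the reactant `C=[C:8]([C:4](N)=[C:1](N)N)[CH3:2]`, C8 carries the methyl carbon C2 and a terminal methylene group, and it is bonded to C4. C4 bears one amino group and is drawn with a double bond to C1. C1 bears two amino groups.

Which bonds have to change? In the product `C=[C:8]=[C:4](N)[C:1](N)(N)[CH3:2]` the methyl carbon is found on C1, so C2-C1 forms and C2-C8 breaks. C4-C8 rises to a double bond, which makes C8 the middle carbon of an allene unit. C4-C1 drops to a single bond, and C1 is a saturated carbon with two amino groups and the methyl group. The reacting atoms C2, C8, C4 and C1 close a ring of four atoms at the transition state.

What would one expect from the drawings alone? The forecaster reasoned that a saturated methyl carbon brings no lone pair and no empty orbital to help its own shift. It pictured C2 bridging C8 and C1 with two long partial bonds. The forecaster thought that the two termini could not both overlap well with the one lobe on the methyl carbon, so the shift should be costly. It reasoned that the amino groups would spread charge over the nitrogen-bearing carbons, and that this should take something off the cost. The forecaster expected both partial bonds to have much the same length, and it expected the breaking bond to be somewhat further along than the forming one.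

How long are the two partial bonds at the saddle point? The calculation finds that C2-C1 at the transition state, 2.32 Å, is longer than C2-C8, 2.17 Å. On the forming bond: the blind forecast of 2.15 Å for C2-C1 at the transition state was 0.17 Å too short. On the breaking bond: the forecast of 2.20 Å for C2-C8 was 0.03 Å too long, which counts as a hit.

How far has each bond come? A word on the scheme is needed here: bond orders are Wiberg bond orders in the IAO basis and charges are IAO charges, at B3LYP-D3(BJ)/def2-SVP on the data set's geometries. The calculation gives a bond order of 0.32 for C2-C1 at the transition state and a bond order of 0.43 for C2-C8. As shares of the whole change: C2-C1 has made 33% of its change in bond order, and C2-C8 has made 58% of its change in bond order. On the two changing bonds: the blind forecast that C2-C8 would be further along than C2-C1 at the transition state holds: C2-C8 is further along than C2-C1 at the transition state.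

What of the carbon backbone in the four-atom ring? The calculation gives a bond order of 1.59 for C4-C8 at the transition state and a bond order of 1.08 for C4-C1.

Which side does the saddle point look like? For the methyl shift as a whole, on average the two forming and breaking bonds stand at 46% of their change in bond order, and the saddle point is central.

Where does the charge sit? The calculation puts a charge of -0.52 e on C2 at the transition state and a charge of 0.27 e on C1.

How high is the barrier? The convention for the energies: unless something else is named, an energy here is an electronic energy at B3LYP-D3/TZVP in the gas phase, and a barrier is counted from the reactant as the data set optimised it on its own. The energies are the RGD1 data set's own, at B3LYP-D3/TZVP; the set assigned the saddle point to this reaction with a trained classifier and reports no path followed from it at a DFT level; bond orders and charges are ours, at B3LYP-D3(BJ)/def2-SVP on the data set's geometries. For the methyl shift the calculation gives an 89.2 kcal/mol barrier in electronic energy at B3LYP-D3/TZVP in the gas phase (above the reactant as the data set optimised it on its own). On the height: the blind forecast of 58.0 kcal/mol for the barrier in electronic energy at B3LYP-D3/TZVP in the gas phase (above the reactant as the data set optimised it on its own) was 31.2 kcal/mol too low.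

How do the two sides compare? The calculation gives a reaction energy of 18.2 kcal/mol in electronic energy at B3LYP-D3/TZVP in the gas phase (between the molecules of the two sides, each as the data set optimised it on its own). For the way back it gives a 71.0 kcal/mol reverse barrier in electronic energy at B3LYP-D3/TZVP in the gas phase (above the product as the data set optimised it on its own).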